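`C[C:8](=[O:6])[CH:1]=[C:7]=[O:5].CS[C:10]#[CH:4]>>CS[c:10]1[o:6][c:8](C)[cH:1][c:7](=[O:5])[cH:4]1`

`C[C:8](=[O:6])[CH:1]=[C:7]=[O:5].FC(F)(F)[C:10]#[CH:4]>>C[c:8]1[o:6][c:10](C(F)(F)F)[cH:4][c:7](=[O:5])[cH:1]1`

The pair shown is made of two reactions of a single class: from left to right as drawn, a [4+2] cycloaddition of an alpha-oxoketene with an alkyne to a 4H-pyran-4-one each time.

Both reactions start from the same alpha-oxoketene, `CC(=O)C=C=O`, and in both its partner is an alkyne with one hydrogen on the triple bond. The methylthio member pairs it with `C#CSC`, the trifluoromethyl member with `C#CC(F)(F)F`. The right-hand side of each is a single molecule: `CSc1cc(=O)cc(C)o1` in the methylthio member and `Cc1cc(=O)cc(C(F)(F)F)o1` in the trifluoromethyl member, each a six-membered ring with one oxygen in it.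

In both members the right-hand side has two bonds that the left-hand side lacks. O6-C10 joins the oxygen of the acetyl carbonyl to the alkyne carbon that bears the group, and C7-C4 joins the ketene carbon to the alkyne carbon that bears hydrogen. No bond is gone outright. Among the bonds already there, O6-C8 and C1-C7 each drop to a single bond, C8-C1 rises to a double bond, and C10-C4 goes from triple to double.

The one changed group stands on C10: a methylthio group, bonded through sulfur, in the methylthio member, and a trifluoromethyl group, bonded through its carbon, in the trifluoromethyl member. On the left-hand side C10 is the alkyne carbon triple-bonded to C4. On the right-hand side C10 is a ring carbon bonded to O6 and C4. On both sides the group stands directly on an atom whose bonds change.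

In the solvent model no structure is relaxed again: reactants and products stand as optimised in the gas phase; reaction energies are ranked with their signs, the more negative being the lower, and not ranked at 1.0 kcal/mol or less apart; the reaction energies compared are electronic ones, from the single level B3LYP-D3(BJ)/def2-SVP; one definition serves both members: right-hand side less left-hand side, taken between the separate, relaxed molecules of the two sides.

Taken in the gas phase, the reaction energy is -63.6 kcal/mol in the methylthio member's case and -66.6 kcal/mol in the trifluoromethyl member's; the two differ by 3.0 kcal/mol, with the trifluoromethyl member the lower.

The methylthio member's reaction energy in a conductor-like polarizable continuum model of toluene amounts to -63.3 kcal/mol, the trifluoromethyl member's to -65.9 kcal/mol; the two differ by 2.6 kcal/mol, with the trifluoromethyl member the lower.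

On paper, the trifluoromethyl member's reaction forwards and the methylthio member's backwards add up to an exchange, whose energy is the trifluoromethyl member's reaction energy less the methylthio member's.

From the gas phase to the conductor-like model of toluene, +0.3 kcal/mol is the shift of the methylthio member's reaction energy and +0.7 kcal/mol that of the trifluoromethyl member's: the difference goes from -3.0 kcal/mol to -2.6 kcal/mol, a change of 0.4 kcal/mol.

For this class the count runs over 333 pairs, which draw on 229 reactions: one reaction energy shifts by 0.6 kcal/mol and a pair's difference by 0.2 kcal/mol (median sizes); in eight pairs out of ten the difference changes by 0.5 kcal/mol at most; a lower member can be named in the gas phase in 217 pairs: in the conductor-like model of toluene the same member is lower in 207, the other in none, and the call is too close in 10; this pair was itself counted.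

If the pair is a new one of this class, take the difference in the conductor-like model of toluene to be its value in the gas phase: within 0.5 kcal/mol of that value eight times out of ten; in 207 of the 217 ranked pairs the lower member stays the same; single reaction energies are shifted at least twice as much, 0.6 kcal/mol against 0.2 kcal/mol in the median; the 0.5 kcal/mol reflects how the differences scatter, not how accurate the continuum model is.

Held against that rule, this pair's difference changes by 0.4 kcal/mol, within the rule's 0.5 kcal/mol; the trifluoromethyl member stays the lower member, in the gas phase and in the conductor-like model of toluene.

How often such an estimate holds was counted on some computed cases of the class; for further cases it may hold less often.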